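The first thing a forecaster would look for in this ring is its weakest link. The drawing to work from is `CCO[C:9]1=[C:7](F)[C:5](=[O:2])[C:3](=[O:10])[O:4]1>>CCO[C:9]([C:7](F)=[C:5]=[O:2])=[O:4].[C-:3]#[O+:10]`. The step drawn here, read from left to right, is a loss of carbon monoxide from a furan-2,3-dione to an alpha-oxoketene.

Take the ring atom by atom. It has five members: O4, C3, C5, C7 and C9. C3 and C5 are bonded to each other, and each carries a carbonyl oxygen, O10 on C3 and O2 on C5. C7 bears the fluorine. C9 bears the ethoxy group and is tied to C7 by the ring's carbon-carbon double bond. C3 is the atom that departs, taking O10 with it as carbon monoxide. For that to happen, two bonds break: O4-C3 and C3-C5. The ring opens, and what stays behind is an open chain with an ester group at C9 and a ketene at C5. O4-C9 rises to a double bond. C5-C7 rises to a double bond. C7-C9 drops to a single bond. C3-O10 rises to a triple bond.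

Which of the two breaking bonds should give way more easily? The forecaster reasoned that C3-C5 would be the weakest link because it joins two carbonyl carbons. It expected that bond to be far along at the transition state. The forecaster reasoned that lone-pair donation from O4 would strengthen the ester-type O4-C3 bond. That bond should lag at the transition state and stay partly intact. The forecaster also reasoned that carbon monoxide would leave as a stable fragment and that the opened chain would be reasonably low in energy. It concluded that the transition state would sit roughly midway between the two ends, with one bond well broken and the other partly intact. The forecaster judged that a ring fragmentation of this sort would need heating but no extreme temperatures, and it guessed its barrier on those grounds.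

Now the calculation, taken one bond at a time. The carbon-carbon bond comes up for inspection with C3-C5 measuring 1.56 Å at the reactant end of the path and C3-C5 measuring 2.07 Å at the transition state. The forecast of 2.10 Å for C3-C5 was 0.03 Å too long, which counts as a hit. On the oxygen side of the departing carbon, the optimised structures have O4-C3 measuring 1.42 Å at the reactant end of the path and O4-C3 measuring 2.20 Å at the transition state. The forecast of 1.75 Å for O4-C3 was 0.45 Å too short.

What does the motion over the top look like? The calculated transition state has a single imaginary frequency of 179i cm-1. C3-C5 makes up 76% of the stretching of the two breaking bonds in the imaginary mode. O4-C3 makes up 24% of the stretching of the two breaking bonds in the imaginary mode.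

The next question is how far each bond has really come, and lengths alone leave that open. Here the charges are IAO charges and the bond orders are of Wiberg's kind, in the IAO basis, at B3LYP-D3(BJ)/def2-SVP. The two bonds on the departing carbon appear as O4-C3 with a bond order of 0.17 at the transition state and C3-C5 with a bond order of 0.36. Along the chain that stays behind, the same structure has O4-C9 with a bond order of 1.57, C5-C7 with a bond order of 1.44 and C7-C9 with a bond order of 1.10. The departing fragment has C3-O10 with a bond order of 2.43, and the ketene end has C5-O2 with a bond order of 1.93.

Charges are worth a glance on the two atoms whose mutual bond is going. For the ring oxygen the calculation has -0.34 e on O4 at the reactant end of the path and -0.47 e on O4 at the transition state. For the departing carbon it has 0.47 e on C3 at the reactant end of the path and 0.29 e on C3 at the transition state.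

Put the bond orders on a scale from start to finish. O4-C3 stands at 83% of its change in bond order, and C3-C5 stands at 59% of its change in bond order. The forecast that O4-C3 would lag behind C3-C5 does not hold. The two breaking bonds have made 71% of their change in bond order on average. The blind forecast that the transition state would be central does not hold: this is a late transition state. As for the sequence along the reaction coordinate, along the path O4-C3 changes before C3-C5. The path runs in one stage.

That leaves the energy, the number a chemist planning to heat this compound would ask about. Energies are given in electronic energy at B3LYP-D3(BJ)/def2-TZVP//B3LYP-D3(BJ)/def2-SVP in the gas phase and a barrier is counted from the minimum at the reactant end of the path, unless something else is named. Across the whole step, the calculation has an 8.4 kcal/mol reaction energy in electronic energy between the minima at the two ends of the path at B3LYP-D3(BJ)/def2-TZVP//B3LYP-D3(BJ)/def2-SVP in the gas phase. Getting over the saddle point takes a barrier that comes to 17.8 kcal/mol in electronic energy above the minimum at the reactant end of the path at B3LYP-D3(BJ)/def2-TZVP//B3LYP-D3(BJ)/def2-SVP in the gas phase. The blind forecast of 31.0 kcal/mol for the barrier in electronic energy above the minimum at the reactant end of the path at B3LYP-D3(BJ)/def2-TZVP//B3LYP-D3(BJ)/def2-SVP in the gas phase was 13.2 kcal/mol too high.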